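`C1C(Cc2ccccc2)CCN(CC[CH2:6][n:2]2[c:7]([n:9]nn2)-[c:8]2[c:4]3c(ccc[cH:5]3)cc[cH:3]2)C1`

A tetrazole and a naphthalene face each other across the moving bond C7-C8, the tetrazole through its carbon C7 and the naphthalene through its first position, C8. A propyl chain leaves N2 and ends at the nitrogen of a piperidine, and the ring carbon opposite that nitrogen bears a benzyl group: `C1C(Cc2ccccc2)CCN(CC[CH2:6][n:2]2[c:7]([n:9]nn2)-[c:8]2[c:4]3c(ccc[cH:5]3)cc[cH:3]2)C1`. Next to the axis, C4 belongs to a fused ring, C3 bears a hydrogen, N2 bears a methylene carbon and N9 is bare. The hydrogen on C3 is named H3, the methylene on N2 carries H6, and H5 sits on the ring carbon bonded to C4. What happens here is a turn around the bond between two aromatic rings, by way of the flat form. The labels settle which edges meet. In the flat form N2 lines up with C3, and N9 with C4. OrbMol v2 (a neural network potential) produced both energies and geometries.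

Working from the drawing alone, the forecaster first compared the edges of the two rings and judged the specified arrangement the better of the planar pair, as the unsubstituted nitrogen would meet the peri hydrogen while the substituted nitrogen would meet the side of the ordinary ortho hydrogen. A weak attraction between the lone pair and H5 was thought to soften that tight contact. The main cost was placed in the clash between the chain methylene and H3, with H6 pressing into it, together with some compression at H5. The forecaster reasoned that the splayed outer angles of the tetrazole would make these clashes milder than in a comparable biaryl with larger rings. Regained conjugation and opening bond angles were each expected to pay back part of the strain. With substituted contacts on both sides, the start was pictured as strongly twisted yet short of perpendicular, as some conjugation would survive. The barrier was called moderate, and the remote benzylpiperidine was given little influence unless the chain folded.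

The forecast can now be set against the calculation. The potential imitates ωB97M-V with def2-TZVPD. The geometry comes first. The twist about C7-C8 goes from about 65° before the turn to 1° at the transition state and to about 55° after the turn. For the twist at the start the guess, 65°, equals what was computed. The turn also registers at the axis and in the angle beside it. C7-C8 passes from 1.47 Å before the turn to 1.48 Å at the saddle and to 1.47 Å after the turn. The angle N9-C7-C8 moves from 128° through 125° at the transition state to 127°. The dihedral angle N2-C7-C8-C4 measures -179° at the saddle. The contacts come next, on each edge in turn. Where N2 passes C3, H6···H3 closes to 1.88 Å in the transition structure. Where N9 passes C4, the nearest approach is N9···H5 at 2.09 Å. The energy follows. The measure is gas-phase electronic energy, from the starting form. The passage costs a climb of 5.6 kcal/mol to the saddle point. One starting conformer lies behind the barrier. For the barrier the guess came to 7.0 kcal/mol, 1.4 kcal/mol too high. The end minus the start comes to 0.5 kcal/mol, and the two count as level. Only this passage was computed, not the one that brings N2 past C4.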